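Which bonds change in the step `O=C(Nc1cc(C)c(Sc2cc(C3CCCCC3)c(OC[CH:9]=[CH2:4])[c:7]c2)c(C)c1)C(O)=O>>[CH2:4][C@@H:9]1COc2c(C3CCCCC3)cc(c[c:7]21)Sc1c(cc(NC(C(O)=O)=O)cc1C)C`, and what are its geometry and energy?

C9-C7 forms, and C4-C9 becomes single. The drawing shows a closure of a five-membered ring by an aryl radical onto an allyl group. C7 is the aryl carbon that carries the radical centre, and it bears no hydrogen. One neighbour of C7 bears the ether oxygen. That oxygen is joined to a methylene group, and this methylene group is joined to C9, the inner alkene carbon. C4 is the terminal alkene carbon, and in the product it is the radical carbon, attached to C9 outside the new ring. The cyclohexyl group stands on the other side of the oxygen-bearing ring carbon, and the sulfur sits on the ring carbon opposite it.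

How close do C9 and C7 come at the transition state, and how does C4-C9 look there beside the alkene of the reactant? The alkene bond serves as the reference, with C4-C9 at 1.32 Å at the path's start. The computed structure has C9-C7 at 2.32 Å in the transition state and a C4-C9 distance of 1.34 Å at the saddle point. The closed ring shows C9-C7 measuring 1.52 Å at the path's end and a C4-C9 distance of 1.48 Å at the path's product end.

Energies come next, and this is the setting: gas-phase free energy (298 K, 1 atm, low modes treated after Grimme), with barriers measured from the minimum on the reactant side. The origin of both energies and geometries is the neural network potential OrbMol v2. How high is the barrier, and where does the step finish? The calculation gives the step a 2.5 kcal/mol barrier. Its balance is a -33.8 kcal/mol reaction energy between the two end minima. The barrier rests on one initial conformer. The potential imitates ωB97M-V in def2-TZVPD.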